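One group separates the two reactions: the diene `[CH2:5]=[CH:8]/[CH:1]=[CH:7]/Br` carries a bromine atom on C7, and the diene `C=C/C=C/C` carries a methyl group on that carbon. Both meet the dienophile `O=C1C=CC(=O)C(Br)=C1`, whose own bromine atom stands on a ring carbon outside the reacting double bond and is common to both members. With labels, the bromo member is drawn as `Br/[CH:7]=[CH:1]/[CH:8]=[CH2:5].O=C1C=C(Br)C(=O)[CH:4]=[CH:6]1>>O=C1C=C(Br)C(=O)[C@H:4]2[CH2:5][CH:8]=[CH:1][C@H:7](Br)[C@@H:6]12`, and the methyl member as `C/[CH:7]=[CH:1]/[CH:8]=[CH2:5].O=C1C=C(Br)C(=O)[CH:4]=[CH:6]1>>C[C@@H:7]1[CH:1]=[CH:8][CH2:5][C@H:4]2C(=O)C(Br)=CC(=O)[C@@H:6]12`.

Two bonds form in each: C5-C4 at the methylene end of the diene, and C7-C6 at the end that holds the group. The changed group therefore sits directly on an atom that gains a bond. The product holds a new ring of six atoms: C4, C5, C8, C1, C7 and C6. In it, C8-C1 rises to a double bond, while C5-C8, C1-C7 and C4-C6 each drop to a single bond. C4 and C6 both belong to the dienophile's ring, and each is bonded to a carbonyl carbon. The carbonyl carbon beside C4 is bonded to the ring carbon that bears bromine; the one beside C6 is bonded to a ring carbon that bears hydrogen.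

What does exchanging the methyl group for bromine do to the barrier? Where at the transition state does any difference appear: at C7-C6, at C5-C4, or in the charges on the atoms? And where does each step end?

As for the energies, the level here is ωB97M-V/def2-TZVP//B3LYP-D3(BJ)/def2-SVP in the gas phase and the kind of energy electronic energy, save where another is named; a barrier is measured from the separated molecules. Between the two dienes, going from the methyl member to the bromo member raises the barrier in electronic energy above the separated molecules at ωB97M-V/def2-TZVP//B3LYP-D3(BJ)/def2-SVP in the gas phase by 3.2 kcal/mol, from 14.0 kcal/mol to 17.2 kcal/mol.

In the calculation, each member passes through an exo transition state, its reacting atoms forming a ring of six. For these structures, the charges are IAO charges and the bond orders are of Wiberg's kind, in the IAO basis, at B3LYP-D3(BJ)/def2-SVP. How far has C7-C6, the bond at the changed carbon, come in each member, and how far has C5-C4, the bond at the methylene end? The transition state is early in both members. The two members are about the same in the share of its change in bond order that C5-C4 has made, the share of its change in bond order that C7-C6 has made, the charge on C5, the charge on C4 and the charge on C6, all at the transition state.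

The atom that carries the change remains: what charge does C7 hold? The charge on C7 at the transition state of the bromo member, -0.18 e, is more negative than that at the transition state of the methyl member, -0.06 e.

Each product has C7 bonded to C6, with the group of that member still in place on C7. For the step as a whole, the reaction energy in electronic energy between the separate, relaxed molecules of the two sides at ωB97M-V/def2-TZVP//B3LYP-D3(BJ)/def2-SVP in the gas phase for the bromo member, -46.5 kcal/mol, is lower than that for the methyl member, -43.9 kcal/mol.

One other pair of barriers stands beside the first: the barrier in electronic energy above the separated molecules at B3LYP-D3(BJ)/def2-SVP in the gas phase for the bromo member, 10.0 kcal/mol, is higher than that for the methyl member, 6.6 kcal/mol.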